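We put the step on the board and take our time over it: `C[S@@:9](=[N:6]S(=O)(=O)C(F)F)[C:7](C)(C)[CH3:8]>>C[S:9][NH:6]S(=O)(=O)C(F)F.C[C:7](C)=[CH2:8]`.

On first sight of the structures the forecaster thought of N6 as an internal base plucking H8 from C8. The forecaster pictured one motion with no intermediate.

Let us read the drawing on its own for a moment. Sulfur S9 carries a methyl group and the carbon C7, and it is double-bonded to N6. N6 bears a sulfonyl group, and that sulfonyl group ends in a difluoromethyl group. C7 carries three methyl groups, and C8 is one of them. Which bonds have to change? As drawn, H8-N6 forms, H8-C8 breaks and C7-S9 breaks, while C8-C7 rises to a double bond and N6-S9 drops to a single bond. On the right of the arrow we find two separate molecules.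

The step drawn here, read from left to right, is a syn elimination of a sulfilimine over five centres, the nitrogen taking the beta hydrogen, giving an alkene and a sulfenamide.

What would the climb cost, going by the drawing alone? The forecaster reasoned that the tertiary carbon C7 should leave the bond to sulfur already weak. It expected cleavage at a tertiary centre to bring relief around the sulfur. It also expected a well-stabilized alkene to depart. The forecaster judged the sulfonyl-bearing nitrogen to be a poorer proton acceptor than a bare imide nitrogen. It reasoned that the same group should polarize the sulfur-nitrogen bond and make C7-S9 more willing to break. The forecaster weighed these effects against each other and concluded with a figure for the barrier.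

And the saddle point? The forecaster pictured H8 between carbon and nitrogen with H8-C8 clearly stretched. It expected C7-S9 to be elongated but still interacting. It reasoned that sulfur and the developing alkene should keep some overlap. The forecaster put a length on each of these two bonds. It assumed that neither bond formation nor cleavage would dominate. The forecaster concluded that the transition state should be central.

Now we turn to the calculation, and we begin by fixing our terms: unless something else is named, barriers are counted from the reactant at its lowest located minimum and given in electronic energy, in the gas phase, at ωB97M-V/def2-TZVP//B3LYP-D3(BJ)/def2-SVP.

For the step as a whole, from one side of the arrow to the other, we have a reaction energy of 8.2 kcal/mol in electronic energy between the separate, relaxed molecules of the two sides at ωB97M-V/def2-TZVP//B3LYP-D3(BJ)/def2-SVP in the gas phase.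

How high is the pass on the way there? The calculation arrives at a barrier that comes to 32.9 kcal/mol in electronic energy above the reactant at its lowest located minimum at ωB97M-V/def2-TZVP//B3LYP-D3(BJ)/def2-SVP in the gas phase.

The blind forecast of 27.0 kcal/mol for the barrier in electronic energy above the reactant at its lowest located minimum at ωB97M-V/def2-TZVP//B3LYP-D3(BJ)/def2-SVP in the gas phase lies 5.9 kcal/mol under the calculated value.

Let us walk over the saddle point bond by bond, starting on the carbon side of the hydrogen transfer. In the optimised structure the path leads from H8-C8 at 1.10 Å at the reactant end of the path to H8-C8 at 1.25 Å at the transition state.

The forecast of 1.38 Å for H8-C8 is 0.13 Å longer than the calculated value.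

Now we move across the board to the link between carbon and sulfur, where we write down C7-S9 at 1.88 Å at the reactant end of the path and then C7-S9 at 2.58 Å at the transition state.

The forecast of 2.35 Å for C7-S9 is 0.23 Å shorter than the calculated value.

On the nitrogen side the saddle point has H8-N6 at 1.46 Å, and the path ends with H8-N6 at 1.03 Å at the product end of the path.

The four atoms H8, C8, C7 and S9 define an angle H8-C8-C7-S9 of -3° at the transition state.

How far has each bond come by this point? We need one more convention on the board: bond orders are Wiberg bond orders in the IAO basis and charges are IAO charges, at B3LYP-D3(BJ)/def2-SVP.

At the saddle point we read an H8-C8 bond order of 0.57 at the transition state, an H8-N6 bond order of 0.32 and a C7-S9 bond order of 0.32. The carbon pair of the coming alkene shows a C8-C7 bond order of 1.32.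

Let us add the charges at the two heteroatoms, each beside its starting value. For the sulfur we set S9 with a charge of 0.85 e at the reactant end of the path beside S9 with a charge of 0.44 e at the transition state. For the nitrogen we set N6 with a charge of -0.99 e at the reactant end of the path beside N6 with a charge of -0.84 e at the transition state.

Next we trace the whole journey on the board. The path runs in one stage. Along the path H8-C8 and H8-N6 change together.

Now we put progress figures next to the three bonds. For the bond that gives up its hydrogen, H8-C8 stands at 41% of its change in bond order at the transition state. On the receiving side, H8-N6 stands at 38% of its change in bond order. For the link to sulfur, C7-S9 stands at 63% of its change in bond order. C7-S9 is further along than H8-C8 at the transition state, and at the transition state, C7-S9 is further along than H8-N6.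

The three forming and breaking bonds have made 47% of their change in bond order on average at the transition state.

The blind forecast that the transition state would be central holds: the saddle point is central.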